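Both channels share one reactant, drawn with the labels of channel 1 as `C#C[C@@H:1](C)[O:9][CH:6]=O`. C1 carries four groups: a methyl group, an ethynyl group, the hydrogen H1 and the oxygen O9. O9 joins C1 to the formyl carbon C6, and C6 holds a hydrogen of its own and a doubly bonded oxygen. With the labels of channel 2 the same molecule reads `C#C[C@@H](C)O[CH:6]=[O:4]`: the formyl carbon is again C6, its hydrogen is H6 and its doubly bonded oxygen is O4. Two different hydrogens of this molecule are in play, one for each channel.

Channel 1 is drawn as `C#C[C@@H:1](C)[O:9][CH:6]=O>>C#C[C:1](C)=[O:9].O=[CH2:6]`. C6-H1 forms, C1-H1 and O9-C6 break, and C1-O9 rises to a double bond. The product side holds two molecules, `C#C[C:1](C)=[O:9]` and `[CH2:6]=O`: a ketone that bears the methyl and ethynyl groups, and formaldehyde. At the transition state C1, H1, C6 and O9 form a ring of four atoms.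

Channel 2 is drawn as `C#C[C@@H](C)O[CH:6]=[O:4]>>C#C[C@@H](C)[O+]=[C-:6][OH:4]`. O4-H6 forms, C6-H6 breaks, C6-O4 drops to a single bond, and the bond between C6 and the other oxygen rises to a double bond. The product side is one molecule, `C#C[C@@H](C)[O+]=[C-:6][OH:4]`, with a formal positive charge on the oxygen bonded to the carbon that bears the methyl group and a formal negative charge on C6. At the transition state C6, H6 and O4 form a ring of three atoms.

The forecaster reasoned that the ring of four atoms would carry a cost in channel 1. It reasoned that two stable closed-shell carbonyl products would pull that transition state down. The forecaster expected a very tight transition state in channel 2, with the hydrogen bridging carbon and oxygen. It thought that a product far above the reactant would place this transition state high. The forecaster judged that the alkoxy substituent would help, but that it could not bring channel 2 near a channel ending in two normal carbonyls. The forecaster judged that channel 1 would have the lower barrier, and it guessed a figure for the gap.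

What follows is electronic energy at ωB97X-D3/def2-TZVP in the gas phase wherever nothing else is named, with each barrier counted from the reactant as the data set optimised it. The energies at ωB97X-D3/def2-TZVP are those of the data set of Grambow, Pattanaik and Green; the set checked for each saddle point that the motion of the imaginary mode fits the bonds that change and reports no path followed down from any of them; bond orders, charges and any energy named at B3LYP-D3(BJ)/def2-SVP are ours, on the data set's geometries. The blind forecast that channel 1 would have the lower barrier holds: the barrier in electronic energy at ωB97X-D3/def2-TZVP in the gas phase (above the reactant as the data set optimised it) on channel 2, 80.6 kcal/mol, is higher than that on channel 1, 75.6 kcal/mol. On the size of the difference, the blind forecast of 12.0 kcal/mol for the gap by which channel 1 would lie below the other, both barriers taken in electronic energy at ωB97X-D3/def2-TZVP in the gas phase (above the reactant as the data set optimised it), came out 7.0 kcal/mol too large.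

Bond orders are Wiberg bond orders in the IAO basis and charges are IAO charges, at B3LYP-D3(BJ)/def2-SVP on the data set's geometries. In the ring of four atoms, C6-H1 stands at 53% of its change in bond order at the transition state of channel 1, C1-H1 stands at 63% of its change in bond order, and O9-C6 stands at 62% of its change in bond order. In the ring of three atoms, O4-H6 stands at 34% of its change in bond order at the transition state of channel 2, and C6-H6 stands at 41% of its change in bond order.

The charges on the ring atoms can be set beside one another across the channels. For the hydrogen in each ring, the calculation has a charge of 0.08 e on H1 at the transition state of channel 1 and a charge of 0.35 e on H6 at the transition state of channel 2. Each ring also holds an oxygen, and these show a charge of -0.49 e on O9 at the transition state of channel 1 and a charge of -0.49 e on O4 at the transition state of channel 2. The formyl carbon C6 comes with a charge of 0.28 e on C6 at the transition state of channel 1 and a charge of 0.17 e on C6 at the transition state of channel 2. C1 belongs to the ring of channel 1 alone, where the calculation finds a charge of 0.30 e on C1 at the transition state of channel 1.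

What of the outcome? For the two channels told here, the barrier in electronic energy at ωB97X-D3/def2-TZVP in the gas phase (above the reactant as the data set optimised it) of channel 2 lies 5.0 kcal/mol above that of channel 1. No winner is named among these channels: the data set holds further channels from this reactant that are not told here.

Where each saddle point stands between its two sides is a separate question. The transition state of channel 1 is central, and the transition state of channel 2 is early. The product sides can be compared as well: the reaction energy in electronic energy at ωB97X-D3/def2-TZVP in the gas phase (between the two sides as the data set optimised them) on channel 1, 25.6 kcal/mol, is lower than that on channel 2, 45.6 kcal/mol.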